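Let us put the structures on the board and read what sits where. The reaction as drawn is `Fc1ccc([C:5]#[N+:2][CH-:10][C:6]2=[C:9]([CH3:7])CCC2)cc1>>Fc1ccc(/[CH:5]=[N:2]/[CH:10]=[C:6]2/CCC[C:9]2=[CH2:7])cc1`. At one end we have a fluorophenyl group on C5, and C5 is bonded to N2. N2 carries the formal positive charge. Next along comes C10, a carbon with one hydrogen and the formal negative charge, and C10 is bonded to C6. C6 and C9 are joined by a double bond. On C9 sits a methyl group, C7, and one of its hydrogens is named H7. Besides the benzene ring, the drawing has a carbocycle of five members.

The step drawn here, read from left to right, is a [1,6] shift of hydrogen from a methyl group, cis to the dipole on the far carbon of the vinyl group, to the nitrile carbon of a C-vinyl nitrile ylide, giving a 2-azatriene.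

Now we read the changes off the two sides. The chain C5, N2, C10, C6, C9, C7 counts six atoms, and H7 leaves one end of that chain for the other. H7-C7 breaks and H7-C5 forms. C7-C9 rises to a double bond, C6-C10 rises to a double bond, C9-C6 drops to a single bond, and C5-N2 drops from a triple to a double bond. On the right-hand side C7 is a methylene end, C5 carries the former H7, and the formal charges on N2 and C10 are gone.

That leaves two things open for the calculation: where on the path the transition state lies, and how high the barrier is. We agree on our terms at this point: unless something else is named, barriers are counted from the minimum at the reactant end of the path and given in electronic energy, in the gas phase, at B3LYP-D3(BJ)/def2-SVP. Likewise, by bond order is meant the Wiberg bond order in the IAO basis, by charge the IAO charge. The path runs in one stage.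

We keep our eyes on H7-C5 and H7-C7. The point at 28% of the stretch of the path in which the bonds change has an electronic energy at B3LYP-D3(BJ)/def2-SVP in the gas phase of 7.1 kcal/mol above the minimum at the reactant end of the path, with 1.95 Å for H7-C5 (bond order 0.08), 1.12 Å for H7-C7 (0.87).

Where does the transition state lie? The transition state is reached at 65% of the stretch of the path in which the bonds change.

How far have the bond changes come there? Judged by how far the bond changes have come at the transition state, 44% on average (under 40% early, over 60% late), the transition state is central; the per cent of the stretch says where it lies on the way, which is another measure.

And how high is it? The calculation puts the climb at a barrier of 12.7 kcal/mol at B3LYP-D3(BJ)/def2-SVP in the gas phase, in electronic energy, above the minimum at the reactant end of the path. Beside that comes a barrier of 16.2 kcal/mol at ωB97M-V/def2-TZVP//B3LYP-D3(BJ)/def2-SVP in the gas phase, in electronic energy, above the minimum at the reactant end of the path.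

We return to H7-C5 and H7-C7. The point at 96% of the stretch of the path in which the bonds change has an electronic energy at B3LYP-D3(BJ)/def2-SVP in the gas phase of 2.0 kcal/mol below the minimum at the reactant end of the path, with 1.10 Å for H7-C5 (bond order 0.86), 1.96 Å for H7-C7 (0.05). The path goes on beyond the point at 96% of that stretch: the energy there is still 16.1 kcal/mol above the minimum at the product end of the path. The calculation gives a reaction energy of -18.1 kcal/mol at B3LYP-D3(BJ)/def2-SVP in the gas phase, in electronic energy, between the minima at the two ends of the path.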